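`c1ccc([CH:1]=[N+:4]=[N-:3])cc1.FC(F)[C:6]#[CH:9]>>FC(F)[C:6]1=[CH:9][N:3]=[N:4][C@H:1]1c1ccccc1`

`COC(=O)[CH:1]=[N+:4]=[N-:3].FC(F)[C:6]#[CH:9]>>COC(=O)[C@@H:1]1[N:4]=[N:3][CH:9]=[C:6]1C(F)F`

The two reactions shown share their class: either one, taken from left to right as drawn, is a 1,3-dipolar cycloaddition of a diazo compound to an alkyne.

The single change between the two structures is the group on C1: a phenyl ring in the phenyl member, a methoxycarbonyl group in the methoxycarbonyl member. On the left-hand side of each reaction stand two molecules. One is the diazo compound, a chain of C1, N4 and N3 with a positive charge drawn on N4 and a negative charge on N3. The other is the alkyne, in which C6 carries a difluoromethyl group and C9 carries a hydrogen. On the right-hand side stands one neutral molecule with a five-membered ring running C1, N4, N3, C9, C6. That ring has two bonds that the left-hand side lacks: C1-C6 and N3-C9. No bond is cut outright, but C1-N4 drops to a single bond, and C6-C9, a triple bond on the left, is a double bond on the right. The formal charges on N4 and N3 are gone. On the left-hand side the changed group sits directly on C1, an atom whose bonds change. On the right-hand side it sits on that same atom, now a ring carbon bonded to N4 and C6.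

Reactants and products keep the structures optimised at B3LYP-D3(BJ)/def2-SVP, at whichever level their energy is computed; both reaction energies are defined alike: the difference between the separate, relaxed molecules of the two sides, with the left-hand side subtracted; the four reaction energies are electronic energies, computed for the gas phase; lower means further towards the negative; at 1.0 kcal/mol or less apart, two reaction energies are too close to call.

Taken at B3LYP-D3(BJ)/def2-SVP, the reaction energy is -54.0 kcal/mol in the phenyl member's case and -50.4 kcal/mol in the methoxycarbonyl member's; the phenyl member's reaction energy is the lower of the two, by 3.6 kcal/mol.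

The phenyl member has a reaction energy of -56.8 kcal/mol at ωB97M-V/def2-TZVP, the methoxycarbonyl member one of -52.2 kcal/mol; the two differ by 4.6 kcal/mol, with the phenyl member the lower.

Run the methoxycarbonyl member's reaction forwards and the phenyl member's backwards, on paper: the energy of that exchange is the methoxycarbonyl member's reaction energy less the phenyl member's.

Between B3LYP-D3(BJ)/def2-SVP and ωB97M-V/def2-TZVP the shifts in reaction energy are -2.8 kcal/mol for the phenyl member, -1.8 kcal/mol for the methoxycarbonyl member; with its sign, the difference is +3.6 kcal/mol before and +4.6 kcal/mol after the change, 1.0 kcal/mol apart.

For 329 pairs from 315 reactions of the class, a reaction energy shifts by 2.5 kcal/mol in the median, a difference by 0.5 kcal/mol (sizes only); eight in ten differences change by 1.6 kcal/mol at most; a lower member is named at B3LYP-D3(BJ)/def2-SVP in 261 pairs; at ωB97M-V/def2-TZVP that member stays lower in 236, gives way in 6, and the call is too close in 19; this pair is part of that count.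

For one more pair from the class, the difference at ωB97M-V/def2-TZVP can be put equal to the one at B3LYP-D3(BJ)/def2-SVP, a rule that is off by 1.6 kcal/mol or less eight times out of ten; the lower member stays the lower in 236 of 261 pairs that can be ranked; one reaction energy alone shifts by 2.5 kcal/mol in the median, at least double the 0.5 kcal/mol of a difference; the 1.6 kcal/mol reflects how the differences scatter, not how accurate either level is.

This pair: a change of 1.0 kcal/mol in the difference, within the 1.6 kcal/mol that covers eight pairs in ten; at B3LYP-D3(BJ)/def2-SVP as at ωB97M-V/def2-TZVP, the lower reaction energy belongs to the phenyl member.

How often such an estimate holds was counted on some computed cases of the class; for further cases it may hold less often.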